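The groups around the reacting atoms can be read from the drawing: `COC(=O)[CH-:6][S@@+:3](C)[CH2:4][C:8](C)=[CH2:5]>>COC(=O)[C@H:6]([CH2:5][C:8](C)=[CH2:4])[S:3]C`.

As drawn, from left to right, this step is a [2,3]-sigmatropic rearrangement of an allylic sulfonium or ammonium ylide.

What sits at each reacting atom on the left? C6 bears a formal negative charge, one hydrogen and the methyl ester group, and it is bonded to S3. S3 bears a formal positive charge and a methyl group, and it links C6 to the methylene carbon C4. C4 is bonded to C8, which carries a methyl group and a double bond to the terminal methylene carbon C5.

Which bonds change between these atoms? C5-C6 forms and C4-S3 breaks. C5-C8 drops to a single bond, and C8-C4 rises to a double bond.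

What does each reacting atom bear on the right? C6 is a stereocentre, with hydrogen, the ester group, S3 and the new bond to C5. S3 is neutral and has two bonds. C4 is the terminal methylene carbon of the new double bond to C8.

B3LYP-D3(BJ)/def2-SVP, gas phase, for energies, geometries and harmonic frequencies alike; in this class one molecule passes through the saddle point, and both barriers count from the reactant at its lowest located minimum.

The zero-point energy is the vibrational energy left at absolute zero; the saddle point's share less the starting point's is added to the electronic barrier.

A barrier of 7.9 kcal/mol with zero-point energy stands beside this step's electronic barrier of 8.8 kcal/mol: the correction is -0.9 kcal/mol.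

67 steps of the class are counted: their median correction is -0.9 kcal/mol, and four of five run from -1.5 kcal/mol to -0.6 kcal/mol; this step's correction lies inside that range.

With 0.9 kcal/mol taken off, the electronic barrier met the barrier with zero-point energy within 0.6 kcal/mol in at least four of five counted steps; the same serves for a further step of the class.

Here: 8.8 kcal/mol less 0.9 kcal/mol leaves 7.9 kcal/mol, against 7.9 kcal/mol computed: 0.0 kcal/mol apart, inside the margin.

How often such an estimate holds was counted on some computed cases of the class; for further cases it may hold less often.

B3LYP-D3(BJ)/def2-SVP puts this step's electronic barrier too low: on the same geometries ωB97M-V/def2-TZVP gives 18.4 kcal/mol.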